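`N#CC[N:3]=[N+:8]=[N-:9].CC(C)(C)OC[C:1]#[CH:6]`

The azide is a chain of three nitrogens, N3, N8 and N9. N3 carries the cyanomethyl group, a methylene with a cyano group on it. N8, in the middle, bears the formal positive charge, and N9, at the open end of the chain, bears the formal negative charge and has no substituent. The alkyne has its triple bond between C1 and C6. C6 is the terminal carbon and carries a hydrogen. C1 carries a methylene, whose oxygen leads on to a tert-butyl group. Neither the cyano group nor the ether oxygen stands directly on a reacting atom: in each molecule a methylene lies between.

Drawn out, the reaction is `N#CC[N:3]=[N+:8]=[N-:9].CC(C)(C)OC[C:1]#[CH:6]>>CC(C)(C)OC[c:1]1[n:9][n:8][n:3](CC#N)[cH:6]1`. As drawn, from left to right, this step is a 1,3-dipolar cycloaddition of an azide to an alkyne.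

The labels pair the atoms: N3 meets C6, and N9 meets C1. Two bonds form, N3-C6 and N9-C1, and each joins an end of the azide chain to an end of the triple bond. The cyanomethyl group therefore stays on N3, the ether arm stays on C1, and C6 keeps its hydrogen. The product, `CC(C)(C)OC[c:1]1[cH:6][n:3](CC#N)[n:8][n:9]1`, holds a five-membered ring of three nitrogens and two carbons, with the nitrogens in a row. C6-C1, drawn triple in the alkyne, is a ring bond in the product, and so is N8-N9.

Here the level is B3LYP-D3(BJ)/def2-SVP in the gas phase, energies are told in electronic energy and a barrier is measured from the complex of the two partners, save where something else is named. By bond order is meant the Wiberg bond order in the IAO basis.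

The atom pairs to watch are N3 with C6 and N9 with C1. 4% into the stretch of the path in which the bonds change, the electronic energy at B3LYP-D3(BJ)/def2-SVP in the gas phase stands at 14.8 kcal/mol above the complex of the two partners; N3-C6 is 2.47 Å long (bond order 0.08), N9-C1 is 2.51 Å long (0.07).

Where on the way does the transition state lie? The transition state comes at 29% of the stretch of the path in which the bonds change.

How does it stand when judged by the bond changes themselves? Judged by how far the bond changes have come at the transition state, 21% on average (under 40% early, over 60% late), the transition state is early; the per cent of the stretch says where it lies on the way, which is another measure.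

How high is the barrier at that transition state? The computed path has a barrier of 19.7 kcal/mol above the complex of the two partners, in electronic energy at B3LYP-D3(BJ)/def2-SVP in the gas phase. Beside it stands a barrier of 23.5 kcal/mol above the complex of the two partners, in electronic energy at ωB97M-V/def2-TZVP//B3LYP-D3(BJ)/def2-SVP in the gas phase.

Along the path the bonds change in one stage. Toward the close of the stretch, the bonds to read are again N3-C6 and N9-C1. 98% into the stretch of the path in which the bonds change, the electronic energy at B3LYP-D3(BJ)/def2-SVP in the gas phase stands at 49.0 kcal/mol below the complex of the two partners; N3-C6 is 1.43 Å long (bond order 1.18), N9-C1 is 1.40 Å long (1.25).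

The point at 98% of that stretch is not the path's end: its energy stands 19.9 kcal/mol above the minimum at the product end of the path. The calculation gives a reaction energy that comes to -68.9 kcal/mol between the minima at the two ends of the path, in electronic energy at B3LYP-D3(BJ)/def2-SVP in the gas phase.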